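The reaction as drawn is `CC(C)(C)C[C:2]#[CH:3].C[S:9][OH:6]>>CC(C)(C)C/[CH:2]=[CH:3]/[S@:9](C)=[O:6]`. In the alkyne, C2 carries a methylene group, and that methylene group is joined to a tert-butyl group; C3, at the end of the triple bond, bears one hydrogen. In the sulfenic acid, S9 carries a methyl group and O6, and O6 carries H6, the one hydrogen on oxygen. As drawn, from left to right, this step is a syn addition of a sulfenic acid to an alkyne over five centres, giving the vinyl sulfoxide. Two bonds form and one breaks. H6 leaves O6, so O6-H6 breaks, and it goes to C2, the alkyne carbon with the methylene group, in the new bond C2-H6. Sulfur S9 attaches to the terminal carbon C3 in the new bond C3-S9. What is new in the product is a C2-C3 double bond in place of the triple bond, with S9 and the methylene group drawn on opposite sides of it, and a sulfur-oxygen bond drawn double, which makes S9 the sulfoxide sulfur. On geometries from B3LYP-D3(BJ)/def2-SVP throughout: electronic energies in the gas phase, with barriers from the separated molecules. This step's barrier is 17.0 kcal/mol at M06-2X/def2-TZVP and 16.2 kcal/mol at ωB97M-V/def2-TZVP: it moves by -0.8 kcal/mol. In its class the 338 steps computed alike have a median move of -0.6 kcal/mol; eight of ten are found in the span from -1.1 kcal/mol to -0.3 kcal/mol: this step lies inside that span. For a next step computed alike expect the barrier at ωB97M-V/def2-TZVP within 0.5 kcal/mol of its barrier at M06-2X/def2-TZVP plus the class's median: in the class itself that held for eight of ten or more of the steps. With no median added, this step's two barriers, 17.0 kcal/mol and 16.2 kcal/mol, are 0.8 kcal/mol apart; the median puts the sum at 16.4 kcal/mol, a distance of 0.2 kcal/mol: within the allowance. The 338 steps counted include this step.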